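The reactant `C[CH2:2][NH:9][O:7][NH:6]N` is a short open chain. An ethyl group sits on the nitrogen N9 through its methylene carbon C2, and the methyl carbon beyond C2 takes no part. N9 carries one hydrogen and is joined to the oxygen O7. O7 is joined in turn to the nitrogen N6, which carries one hydrogen and a terminal amino group. The labelled reaction is `C[CH2:2][NH:9][O:7][NH:6]N>>C[CH2:2][NH:6]N.[O:7]=[NH:9]`. Read off the drawing, C2-N6 forms, C2-N9 breaks and N6-O7 breaks, while N9-O7 rises to a double bond. The ethyl group ends on the hydrazine `C[CH2:2][NH:6]N`, and N9 and O7 leave as one fragment, `[NH:9]=[O:7]`. C2 is bonded to N9, N9 to O7 and O7 to N6, so the new bond closes a ring of four reacting atoms at the transition state.

From the structures alone the forecaster reasoned that a four-membered arrangement around a migrating saturated carbon should cost much energy. It reasoned that the weak nitrogen-oxygen bond and the gain of a nitrogen-oxygen double bond should bring this cost down, and its number for the barrier was guessed on that ground. The forecaster thought that N6-O7 would stretch first, since to the forecaster it was the weakest link of the chain. The shift of C2 from N9 to N6 was expected to come afterwards. The forecaster pictured a path in two stages through one saddle point, with a loosening of N6-O7 expected in the opening stage and the alkyl shift expected in the closing one. The saddle point was expected to be central, with ring closure and scission each thought to be midway there.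

The path is now followed from the reactant end, and two conventions are needed for that. For the energies, the level is B3LYP-D3(BJ)/def2-SVP in the gas phase and the energies are given in electronic energy, unless something else is named; a barrier is counted from the minimum at the reactant end of the path. For the bonds, the bond orders are of Wiberg's kind, in the IAO basis and the charges are IAO charges. The place to look at the start of the stretch is the four-atom ring, with C2 between its two nitrogen atoms: at 2% of the stretch of the path in which the bonds change the electronic energy at B3LYP-D3(BJ)/def2-SVP in the gas phase is 48.9 kcal/mol above the minimum at the reactant end of the path, with C2-N6 at 2.40 Å (bond order 0.05), C2-N9 at 1.88 Å (0.85), N6-O7 at 1.44 Å (0.90). The next thing to look for is the top of the profile. On its location, the transition state lies at 39% of the stretch of the path in which the bonds change. The blind forecast that the transition state would be central does not hold: judged by how far the bond changes have come, the transition state is early. The climb to this point comes out as a barrier of 83.5 kcal/mol in electronic energy above the minimum at the reactant end of the path at B3LYP-D3(BJ)/def2-SVP in the gas phase. A single-point energy on the same geometry gives a barrier of 87.4 kcal/mol in electronic energy above the minimum at the reactant end of the path at ωB97M-V/def2-TZVP//B3LYP-D3(BJ)/def2-SVP in the gas phase. As to the height, the blind forecast of 42.0 kcal/mol for the barrier in electronic energy above the minimum at the reactant end of the path at B3LYP-D3(BJ)/def2-SVP in the gas phase was 41.5 kcal/mol too low.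

What remains is the sequence of the bond changes. For the carbon-nitrogen bond that opens, C2-N9 reaches half of its change at 31% of the stretch of the path in which the bonds change; for the one that closes, C2-N6 reaches half of its change at 44% of that stretch. The nitrogen-oxygen bond has its own mark: N6-O7 reaches half of its change at 69% of that stretch. Now the sequence of these two: the blind forecast that N6-O7 would change before C2-N6 along the path does not hold: along the path C2-N6 changes before N6-O7. The forecast that the path would run in two stages does not hold: the path has a single stage. Beyond the saddle point the atoms to watch are O7 and N6, the link between the departing fragment and the hydrazine. In the computed path, at 98% of the stretch of the path in which the bonds change the electronic energy at B3LYP-D3(BJ)/def2-SVP in the gas phase is 21.5 kcal/mol above the minimum at the reactant end of the path, with C2-N6 at 1.45 Å (bond order 1.01), C2-N9 at 2.86 Å (0.01), N6-O7 at 2.08 Å (0.17).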